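The ring where the bonds change, in `F/[CH:8]=[CH:4]/[CH:7]=[CH2:9].Brc1ccc(C[CH:2]=[O:3])cc1>>F[C@H:8]1[CH:4]=[CH:7][CH2:9][C@H:2](Cc2ccc(Br)cc2)[O:3]1`, runs C9, C7, C4, C8, O3, C2 and back to C9: six atoms at the saddle point. C9 is the methylene end of the diene and C8 is its other end, the carbon with the fluorine. C2 is the aldehyde carbon, O3 its oxygen, and C2 also carries a methylene leading to the bromophenyl ring. Reading across the arrow: C9-C2 forms, C8-O3 forms, C9-C7 drops to a single bond, C4-C8 drops to a single bond, C2-O3 drops to a single bond, and C7-C4 rises to a double bond.

As drawn, from left to right, this step is a hetero-Diels-Alder reaction of a diene with a heterodienophile.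

The transition state is exo. It and the minima on both sides were optimised at B3LYP-D3(BJ)/def2-SVP, and every other level below is a single point on those geometries. Open points: how high is the barrier at that level, what is the reaction energy, and how far do both numbers differ when the level changes?

The setting, unless another is named: electronic energy, B3LYP-D3(BJ)/def2-SVP, the gas phase, with a barrier measured from the separated molecules. The calculation gives a barrier of 14.8 kcal/mol at B3LYP-D3(BJ)/def2-SVP in the gas phase, in electronic energy, above the separated molecules. For the whole step it finds a reaction energy of -36.4 kcal/mol at B3LYP-D3(BJ)/def2-SVP in the gas phase, in electronic energy, between the separate, relaxed molecules of the two sides.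

Basis sets come next. One single point yields a barrier of 13.7 kcal/mol at B3LYP-D3(BJ)/6-31G(d)//B3LYP-D3(BJ)/def2-SVP in the gas phase, in electronic energy, above the separated molecules. The same structures carry a reaction energy of -36.7 kcal/mol at B3LYP-D3(BJ)/6-31G(d)//B3LYP-D3(BJ)/def2-SVP in the gas phase, in electronic energy, between the separate, relaxed molecules of the two sides. From B3LYP-D3(BJ)/def2-SVP to B3LYP-D3(BJ)/6-31G(d)//B3LYP-D3(BJ)/def2-SVP the barrier, counted from the separated molecules, falls by 1.1 kcal/mol; both barriers are in electronic energy in the gas phase.

On to the second basis set: here the step needs a barrier of 19.0 kcal/mol at B3LYP-D3(BJ)/def2-TZVP//B3LYP-D3(BJ)/def2-SVP in the gas phase, in electronic energy, above the separated molecules. The energy change across the step comes out as a reaction energy of -29.8 kcal/mol at B3LYP-D3(BJ)/def2-TZVP//B3LYP-D3(BJ)/def2-SVP in the gas phase, in electronic energy, between the separate, relaxed molecules of the two sides. From B3LYP-D3(BJ)/def2-SVP to B3LYP-D3(BJ)/def2-TZVP//B3LYP-D3(BJ)/def2-SVP the barrier, counted from the separated molecules, rises by 4.2 kcal/mol; both barriers are in electronic energy in the gas phase.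

Now a different functional, with the basis set of the geometry's own level. This single point returns a barrier of 12.8 kcal/mol at PBE0-D3(BJ)/def2-SVP//B3LYP-D3(BJ)/def2-SVP in the gas phase, in electronic energy, above the separated molecules. Its counterpart for the whole step is a reaction energy of -44.7 kcal/mol at PBE0-D3(BJ)/def2-SVP//B3LYP-D3(BJ)/def2-SVP in the gas phase, in electronic energy, between the separate, relaxed molecules of the two sides. From B3LYP-D3(BJ)/def2-SVP to PBE0-D3(BJ)/def2-SVP//B3LYP-D3(BJ)/def2-SVP the barrier, counted from the separated molecules, falls by 2.0 kcal/mol; both barriers are in electronic energy in the gas phase.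

One functional remains, on two basis sets. The first of them has a barrier of 18.0 kcal/mol at ωB97X-D/def2-SVP//B3LYP-D3(BJ)/def2-SVP in the gas phase, in electronic energy, above the separated molecules. Across the step the same single point yields a reaction energy of -42.3 kcal/mol at ωB97X-D/def2-SVP//B3LYP-D3(BJ)/def2-SVP in the gas phase, in electronic energy, between the separate, relaxed molecules of the two sides. From B3LYP-D3(BJ)/def2-SVP to ωB97X-D/def2-SVP//B3LYP-D3(BJ)/def2-SVP the barrier, counted from the separated molecules, rises by 3.2 kcal/mol; both barriers are in electronic energy in the gas phase.

The second has a barrier of 21.7 kcal/mol at ωB97X-D/def2-TZVP//B3LYP-D3(BJ)/def2-SVP in the gas phase, in electronic energy, above the separated molecules. For the whole step it yields a reaction energy of -35.9 kcal/mol at ωB97X-D/def2-TZVP//B3LYP-D3(BJ)/def2-SVP in the gas phase, in electronic energy, between the separate, relaxed molecules of the two sides. From B3LYP-D3(BJ)/def2-SVP to ωB97X-D/def2-TZVP//B3LYP-D3(BJ)/def2-SVP the barrier, counted from the separated molecules, rises by 6.9 kcal/mol; both barriers are in electronic energy in the gas phase.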